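What does the forecaster have in front of it? It could see the structures, the bonds that change, the level and the medium. It could not see a single number of the calculation. You start from the same place, so look at the reaction: `O=[N+]([O-])[C:6]1=[CH:4][C@H:5](c2ccccc2)[S:8](=O)(=O)[CH2:1]1>>O=[N+]([O-])[C:6](/[CH:4]=[CH:5]\c1ccccc1)=[CH2:1].O=[S:8]=O`.

As drawn, from left to right, this step is a cheletropic loss of sulfur dioxide from a 3-sulfolene to a diene.

Walk round the ring on the left. It has five atoms: S8, C1, C6, C4 and C5. S8 carries two oxygens and is bonded to both C1 and C5. C1 is a plain methylene, C5 carries the phenyl group, and C6 carries the nitro group and is drawn double to C4. Now look across the arrow. C5-S8 breaks and C1-S8 breaks, and the sulfur leaves with its two oxygens. C5-C4 rises to a double bond, C6-C1 rises to a double bond, and C4-C6 drops to a single bond.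

What would you guess from this alone? The forecaster reasoned that C5-S8 should stretch further because the phenyl group would delocalize the radical or cationic character building at C5. It expected C1-S8 to stay shorter because the plain methylene would have no such help, though that bond should still be well stretched. The forecaster judged the nitro group on C6 to be secondary to the effect at C5. The forecaster reasoned that a five-membered sulfone of this kind would need heating to give up its sulfur dioxide. It expected conjugation with the phenyl and nitro groups in the product to reduce the barrier slightly. The forecaster pictured both carbon-sulfur bonds stretched at the saddle point with the diene still unfinished and the sulfur dioxide still strongly bound. The forecaster concluded that the transition state should sit roughly midway along the path.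

Now to the calculation, one bond at a time. What does the ring look like at the start? The optimised ring has a C5-S8 distance of 1.89 Å at the reactant end of the path and a C1-S8 distance of 1.84 Å. Go to the saddle point and take the bond to the phenyl-bearing carbon, where the calculation has a C5-S8 distance of 2.52 Å at the transition state. The forecast of 2.50 Å for C5-S8 was 0.02 Å too short, which counts as a hit. Turn to the methylene end, and you find a C1-S8 distance of 2.22 Å. The forecast of 2.25 Å for C1-S8 was 0.03 Å too long, which counts as a hit.

How far has each bond come? For that question, by bond order is meant the Wiberg bond order in the IAO basis, by charge the IAO charge, at B3LYP-D3(BJ)/def2-SVP. The bond order of C5-S8 at the transition state, 0.23, is smaller than that of C1-S8, 0.40. In the same terms, C5-S8 stands at 68% of its change in bond order at the transition state, and C1-S8 stands at 46% of its change in bond order. The carbon chain between the two sulfur contacts carries a C5-C4 bond order of 1.37, a C6-C1 bond order of 1.31 and a C4-C6 bond order of 1.45. The two breaking bonds have made 57% of their change in bond order on average, with a synchronicity of 0.81 at the transition state. The blind forecast that the transition state would be central holds: the saddle point is central.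

And the sulfur itself? The calculation has S8 with a charge of 1.89 e at the reactant end of the path, and then S8 with a charge of 1.51 e at the transition state. The path has a single stage.

That leaves the energy. What does all this cost? Unless something else is named, an energy here is an electronic energy at ωB97X-D/def2-TZVP on geometries from B3LYP-D3(BJ)/def2-SVP in the gas phase, and a barrier is counted from the minimum at the reactant end of the path. Across the step, the calculation arrives at a reaction energy in electronic energy between the minima at the two ends of the path at ωB97X-D/def2-TZVP//B3LYP-D3(BJ)/def2-SVP in the gas phase that comes to 12.1 kcal/mol. What does a continuum medium do to the climb? Going from the gas phase to the SMD (solvation model based on density) continuum model of acetonitrile at B3LYP-D3(BJ)/def2-SVP, in electronic energy, raises the barrier, counted from the reactant at its lowest located minimum, by 2.1 kcal/mol. Going from the gas phase to the SMD (solvation model based on density) continuum model of toluene at B3LYP-D3(BJ)/def2-SVP, in electronic energy, moves the barrier, counted from the reactant at its lowest located minimum, by 1.0 kcal/mol, which counts as about the same. And the height of the saddle point itself? On the geometries optimised at B3LYP-D3(BJ)/def2-SVP, the saddle point's and those of the minima on both sides, the barrier in electronic energy above the minimum at the reactant end of the path in the gas phase comes to 16.8 kcal/mol at B3LYP-D3(BJ)/def2-SVP, 27.3 kcal/mol at M06-2X/6-31G(d), 32.3 kcal/mol at ωB97M-V/def2-TZVP, 27.7 kcal/mol at ωB97X-D/6-311+G(d,p) and 32.2 kcal/mol at ωB97X-D/def2-TZVP. The blind forecast of 30.0 kcal/mol for the barrier in electronic energy above the minimum at the reactant end of the path at ωB97X-D/def2-TZVP//B3LYP-D3(BJ)/def2-SVP in the gas phase was 2.2 kcal/mol too low.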